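In `[CH:8]#[N+:2][NH-:7].CC(C)(C)O/[CH:5]=[CH:6]/C>>CC(C)(C)O[C@@H:5]1[CH:8]=[N:2][NH:7][C@H:6]1C`, C5 carries a tert-butoxy group through its oxygen and one hydrogen, and C6 beside it carries a methyl group and one hydrogen. In the other molecule C8 bears a single hydrogen and so does N7, with the formal positive charge on N2 and the negative one on N7.

The step drawn here, read from left to right, is a 1,3-dipolar cycloaddition of a nitrile imine to an alkene.

Which bonds have to change? Two bonds form, C8-C5 and N7-C6. C5-C6 drops to a single bond, and C8-N2 drops from a triple to a double bond. The ring drawn in the product holds five atoms, C5, C8, N2, N7 and C6, and it keeps a double bond between C8 and N2.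

What would one expect from these structures alone? The forecaster reasoned that the oxygen on C5 would push electron density into the alkene. It reasoned that this would place the nucleophilic weight on C6. The forecaster concluded that joining C8 to C6 would be the electronically preferred pairing. The pairing drawn here should then cost a somewhat taller barrier than the other one. The forecaster judged the parent dipole to be unusually reactive, and it expected an uneven formation of the two bonds to help keep the barrier down. For the reaction energy, the forecaster reasoned that two pi bonds would be traded for two new sigma bonds. It expected a downhill step from the quenching of the dipole. The loss of conjugation between the oxygen lone pair and the alkene should take some of that back, and the trans arrangement on the new ring should do the same.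

How high is the saddle point? Unless something else is named, an energy here is an electronic energy at ωB97M-V/def2-TZVP on geometries from B3LYP-D3(BJ)/def2-SVP in the gas phase and a barrier is counted from the separated molecules. The climb comes out as an 11.6 kcal/mol barrier in electronic energy above the separated molecules at ωB97M-V/def2-TZVP//B3LYP-D3(BJ)/def2-SVP in the gas phase. The blind forecast of 11.0 kcal/mol for the barrier in electronic energy above the separated molecules at ωB97M-V/def2-TZVP//B3LYP-D3(BJ)/def2-SVP in the gas phase came out 0.6 kcal/mol too low, which counts as a hit.

Does that height depend on the kind of energy? Vibrations enter next, with a 12.9 kcal/mol barrier in electronic energy with zero-point energy above the separated molecules at ωB97M-V/def2-TZVP//B3LYP-D3(BJ)/def2-SVP in the gas phase. The enthalpy of activation is the heat content of the saddle point minus that of the starting molecules, with vibrational and thermal motion counted in both. For this step the calculation has a 12.2 kcal/mol barrier in enthalpy above the separated molecules at ωB97M-V/def2-TZVP//B3LYP-D3(BJ)/def2-SVP in the gas phase. Free energy then brings a 25.0 kcal/mol barrier in free energy (harmonic, 1 atm) above the separated molecules at ωB97M-V/def2-TZVP//B3LYP-D3(BJ)/def2-SVP in the gas phase. A different treatment of the low modes gives a 25.2 kcal/mol barrier in free energy (low modes after Grimme, 1 atm) above the separated molecules at ωB97M-V/def2-TZVP//B3LYP-D3(BJ)/def2-SVP in the gas phase. At the other standard state the harmonic figure is a 23.1 kcal/mol barrier in free energy (harmonic, 1 M) above the separated molecules at ωB97M-V/def2-TZVP//B3LYP-D3(BJ)/def2-SVP in the gas phase. The matching figure for the Grimme treatment is a 23.3 kcal/mol barrier in free energy (low modes after Grimme, 1 M) above the separated molecules at ωB97M-V/def2-TZVP//B3LYP-D3(BJ)/def2-SVP in the gas phase.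

Where does the step lead? The step has a reaction energy that comes to -60.8 kcal/mol in electronic energy between the minima at the two ends of the path at ωB97M-V/def2-TZVP//B3LYP-D3(BJ)/def2-SVP in the gas phase. The path also shows a reaction energy that comes to -52.7 kcal/mol in electronic energy between the minima at the two ends of the path at B3LYP-D3(BJ)/def2-SVP in the gas phase. The calculation ends on a reaction energy that comes to -66.1 kcal/mol in electronic energy between the separate, relaxed molecules of the two sides at ωB97M-V/def2-TZVP//B3LYP-D3(BJ)/def2-SVP in the gas phase. The blind forecast of -56.0 kcal/mol for the reaction energy in electronic energy between the separate, relaxed molecules of the two sides at ωB97M-V/def2-TZVP//B3LYP-D3(BJ)/def2-SVP in the gas phase came out 10.1 kcal/mol too high.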